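At the saddle point of this step, which of the changing bonds has gone furthest?

`c1ccc([C:1]2([C:3](=[O:9])[N-:4][Cl:7])CCC2)cc1>>c1ccc([C:1]2([N:4]=[C:3]=[O:9])CCC2)cc1.[Cl-:7]`

The step drawn here, read from left to right, is a Hofmann rearrangement of an N-haloamide anion to an isocyanate and a halide ion.

Start with the drawing. On the left, a four-membered all-carbon ring carries a phenyl group. That ring carbon is C1, and it also holds the carbonyl carbon C3. C3 bears O9 and the anionic nitrogen N4, and N4 holds the chlorine Cl7. On the right, C1 is bonded directly to N4, C3 sits between N4 and O9, and the chlorine has gone off as chloride.

So the bookkeeping is this: C1-N4 forms, C1-C3 breaks, N4-Cl7 breaks, and C3-N4 rises to a double bond. Note to self: C1 takes its ring and its phenyl group along as it moves from C3 to N4, and that move and the loss of chloride both happen at N4.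

That leaves the open questions. Does C1 arrive at N4 before the chlorine goes, or does the chlorine go first? Is there a stop on the way, with an intermediate? The path runs in one stage.

Next, the geometry of the saddle point. By bond order is meant the Wiberg bond order in the IAO basis, by charge the IAO charge, at B3LYP-D3(BJ)/ma-def2-SVP (with p functions on hydrogen). For reference, the calculation has a C1-C3 distance of 1.56 Å at the reactant end of the path and an N4-Cl7 distance of 1.82 Å. The optimised saddle point has 2.21 Å for C1-N4 and 1.78 Å for C1-C3 and 2.38 Å for N4-Cl7 at the transition state. For scale, the finished new bond has a C1-N4 distance of 1.45 Å at the product end of the path.

How far has each bond come? C1-N4 stands at 20% of its change in bond order at the transition state, C1-C3 stands at 40% of its change in bond order, and N4-Cl7 stands at 61% of its change in bond order. That settles the opening question: N4-Cl7 is further along than C1-C3 at the transition state, and the bond order of N4-Cl7 at the transition state, 0.35, is smaller than that of C1-C3, 0.54. As for the sequence, along the path C1-N4 lags behind C1-C3, and along the path C1-N4 lags behind N4-Cl7. The link from C3 to N4 has a C3-N4 bond order of 1.76 at the transition state.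

Where has the negative charge gone by this point? Cl7 has a charge of -0.15 e on Cl7 at the reactant end of the path and a charge of -0.68 e on Cl7 at the transition state. For N4 the pair is a charge of -0.53 e on N4 at the reactant end of the path and a charge of -0.35 e on N4 at the transition state.

Where does this structure lie between the two ends? The saddle point is central.

Now the energies, which I kept for the end on purpose. Energies are given in electronic energy at ωB97M-V/def2-TZVP//B3LYP-D3(BJ)/ma-def2-SVP (with p functions on hydrogen) in a conductor-like polarizable continuum model of water and a barrier is counted from the reactant at its lowest located minimum, unless something else is named; the geometries were optimised in that medium too. How high is the climb? The calculation gives a 21.1 kcal/mol barrier at ωB97M-V/def2-TZVP//B3LYP-D3(BJ)/ma-def2-SVP (with p functions on hydrogen) in a conductor-like polarizable continuum model of water, in electronic energy, above the reactant at its lowest located minimum. And where does the step finish, once the isocyanate and the chloride are apart? The step closes with a -36.0 kcal/mol reaction energy at ωB97M-V/def2-TZVP//B3LYP-D3(BJ)/ma-def2-SVP (with p functions on hydrogen) in a conductor-like polarizable continuum model of water, in electronic energy, between the separate, relaxed molecules of the two sides.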